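The starting molecule is `[H]/[N:1]=[CH:8]/[C:7](C)=[C:4]=[O:3]`, an open chain. N1 bears a hydrogen and is doubly bonded to C8, which carries one hydrogen. C8 is singly bonded to C7. C7 holds a methyl group and is doubly bonded to C4, and C4 is doubly bonded to the terminal O3. With labels the step is `[H]/[N:1]=[CH:8]/[C:7](C)=[C:4]=[O:3]>>C[C@@:7]12[C:4](=[O:3])[C@@H:8]1[NH:1]2`.

What must happen to reach `C[C@:7]12[NH:1][C@H:8]1[C:4]2=[O:3]`? C8-C4 forms and C7-N1 forms. C8-N1 drops to a single bond, and C7-C4 drops to a single bond. The product as drawn holds two three-membered rings that share one edge. One ring contains the nitrogen, the other the carbonyl carbon. No atom leaves the molecule.

What would one expect from the structures alone? The forecaster reasoned that all the cost of the step lies in building two small fused rings and in giving up the conjugation of the chain. It reasoned that this cost has to be paid ahead of the saddle point, so the barrier should be very high. The forecaster expected the transition state to look like the product and therefore to be late.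

On the sequence, the forecaster argued from the reverse direction. It thought that the bond to nitrogen would be the weakest link when the bicycle opens, and that a bond breaking first in reverse should form last going forward. The forecaster also pictured the ketene carbon as an electrophilic partner for the imine carbon (probably a mistaken pairing, since an imine's nucleophilic end is the nitrogen), which in its view should give that contact a head start. It therefore expected C8-C4 to change before C7-N1. The forecaster expected no shelf and no intermediate on the way, so the path should run in one stage.

Two conventions come before any number. On energies: unless something else is named, an energy here is an electronic energy at B3LYP-D3(BJ)/def2-SVP in the gas phase, and a barrier is counted from the minimum at the reactant end of the path. On the bonding measures: by bond order is meant the Wiberg bond order in the IAO basis, by charge the IAO charge.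

Where do the two pairs of atoms stand at the start of the stretch in which the bonds change? In the calculation, 1% into the stretch of the path in which the bonds change, the electronic energy at B3LYP-D3(BJ)/def2-SVP in the gas phase stands at 27.3 kcal/mol above the minimum at the reactant end of the path; C8-C4 is 2.02 Å long (bond order 0.13), C7-N1 is 2.29 Å long (0.05).

The next place to look is the top of the profile, with the same two contacts in view. There, 51% into that stretch the energy stands at 80.1 kcal/mol; C8-C4 is 1.59 Å long (bond order 0.73), C7-N1 is 2.05 Å long (0.47).

How high is that top? The path's own level yields a barrier of 80.1 kcal/mol in electronic energy above the minimum at the reactant end of the path at B3LYP-D3(BJ)/def2-SVP in the gas phase. A single-point energy on the same geometries puts beside it a barrier of 80.5 kcal/mol in electronic energy above the minimum at the reactant end of the path at ωB97M-V/def2-TZVP//B3LYP-D3(BJ)/def2-SVP in the gas phase. As to the height, the blind forecast of 58.0 kcal/mol for the barrier in electronic energy above the minimum at the reactant end of the path at B3LYP-D3(BJ)/def2-SVP in the gas phase came out 22.1 kcal/mol too low.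

Where does the saddle point lie among the bond changes? The blind forecast that the transition state would be late does not hold: judged by how far the bond changes have come, the transition state is central.

Does one contact close and then the other? On that question, the forecast that C8-C4 would change before C7-N1 along the path has the numbers leaning its way: they put C8-C4 ahead, though not by enough on every measure for a firm call.

Last comes the shape of the path: the forecast that the path would run in one stage holds: along the path the bonds change in one stage.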